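In `CN(C)C(=O)[CH:7]=[N+:9]=[N-:5]` the carbon C7 carries one hydrogen and the carbonyl carbon of a dimethylamide group, and it is joined through N9 to the terminal nitrogen N5. In `C[C:3]([N+](=O)[O-])=[CH2:1]` the carbon C3 bears a methyl group and a nitro group, while C1 is a plain methylene end.

Which atoms meet? In `CN(C)C(=O)[C@H:7]1[N:9]=[N:5][C@@:3](C)([N+](=O)[O-])[CH2:1]1` C7 is joined to C1 and N5 to C3, so a ring closes. C7-C1 forms and N5-C3 forms in the same step. C1-C3 drops to a single bond, and C7-N9 drops to a single bond. At the transition state the reacting atoms form a ring of five atoms, with the amide carbonyl group s-trans to the reacting C7-N9 double bond.

How high is the saddle point, and in which kind of energy is that height quoted? The convention comes in here: barriers are counted from the separated molecules; unless something else is named they are given in electronic energy, in the gas phase, at ωB97M-V/def2-TZVP//B3LYP-D3(BJ)/def2-SVP. For this cycloaddition the calculation finds a 13.4 kcal/mol barrier in electronic energy above the separated molecules at ωB97M-V/def2-TZVP//B3LYP-D3(BJ)/def2-SVP in the gas phase.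

What does the zero-point energy do to that figure? With it included, the climb comes out as a 15.1 kcal/mol barrier in electronic energy with zero-point energy above the separated molecules at ωB97M-V/def2-TZVP//B3LYP-D3(BJ)/def2-SVP in the gas phase.

And the enthalpy? As for the thermal terms, going from electronic energy to enthalpy at B3LYP-D3(BJ)/def2-SVP in the gas phase moves the barrier, counted from the separated molecules, by 0.9 kcal/mol, which counts as about the same.

What is the next kind of energy? The free energy of activation is the difference in free energy between the transition state and the chosen starting point, the quantity that enters the rate constant in transition-state theory.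

How large is the step to it? In the harmonic treatment, going from electronic energy to free energy (harmonic, 1 atm) at B3LYP-D3(BJ)/def2-SVP in the gas phase raises the barrier, counted from the separated molecules, by 15.5 kcal/mol. The computed value is then a 28.9 kcal/mol barrier in free energy (harmonic, 1 atm) above the separated molecules at ωB97M-V/def2-TZVP//B3LYP-D3(BJ)/def2-SVP in the gas phase.

What happens when the low modes are handled after Grimme? That treatment gives a 29.3 kcal/mol barrier in free energy (low modes after Grimme, 1 atm) above the separated molecules at ωB97M-V/def2-TZVP//B3LYP-D3(BJ)/def2-SVP in the gas phase.

Which question is left? It is the standard state, and with the same handling of the low modes the optimised saddle point stands at a 27.4 kcal/mol barrier in free energy (low modes after Grimme, 1 M) above the separated molecules at ωB97M-V/def2-TZVP//B3LYP-D3(BJ)/def2-SVP in the gas phase.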